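Read the drawing first: `C[CH:2]=[N+:4]=[N-:3].c1coc([C:8]#[CH:9])c1>>C[C@@H:2]1[N:4]=[N:3][CH:9]=[C:8]1c1ccco1`. A methyl group sits on C2, the carbon end of the diazo unit. A furan ring sits on C8, the inner alkyne carbon, and C9 at the alkyne's tip carries a hydrogen. The two new bonds are C2-C8 and N3-C9, and they close a ring of five atoms. C2-N4 drops to a single bond, and C8-C9 drops to a double bond.

As drawn, from left to right, this step is a 1,3-dipolar cycloaddition of a diazo compound to an alkyne.

The forecaster reasoned that the methyl group lifts the high-lying filled orbital of the diazo compound, and that C2 carries the largest share of it. The forecaster expected the alkyne's empty orbital to lean toward C9, so the pairing of C2 with C8 should be less well matched than the alternative. That mismatch would push the barrier up. The forecaster judged that the furan ring does not strongly activate the alkyne. An alkyne of that sort was thought to distort at greater cost than a comparable alkene. The forecaster expected a strongly exothermic reaction because a carbon-carbon pi bond and the cumulene unit give way to two new single bonds. It reasoned that conjugation in the product ring should add to that, while the lost cumulene stabilization and the new saturated centre at C2 should offset part of it.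

The setting, unless another is named: electronic energy, ωB97M-V/def2-TZVP//B3LYP-D3(BJ)/def2-SVP, the gas phase, with a barrier measured from the separated molecules.

The calculation places the saddle point at a barrier of 11.8 kcal/mol at ωB97M-V/def2-TZVP//B3LYP-D3(BJ)/def2-SVP in the gas phase, in electronic energy, above the separated molecules. The blind forecast of 19.0 kcal/mol for the barrier in electronic energy above the separated molecules at ωB97M-V/def2-TZVP//B3LYP-D3(BJ)/def2-SVP in the gas phase came out 7.2 kcal/mol too high.

Zero-point energy is the vibrational energy that a molecule keeps even at absolute zero. With that term included, the saddle point comes to a barrier of 13.0 kcal/mol at ωB97M-V/def2-TZVP//B3LYP-D3(BJ)/def2-SVP in the gas phase, in electronic energy with zero-point energy, above the separated molecules. Enthalpy is the next kind of energy, and it brings a barrier of 12.3 kcal/mol at ωB97M-V/def2-TZVP//B3LYP-D3(BJ)/def2-SVP in the gas phase, in enthalpy, above the separated molecules. The next stop is free energy, with a barrier of 25.5 kcal/mol at ωB97M-V/def2-TZVP//B3LYP-D3(BJ)/def2-SVP in the gas phase, in free energy (harmonic, 1 atm), above the separated molecules. A new treatment of the soft vibrations brings a barrier of 25.9 kcal/mol at ωB97M-V/def2-TZVP//B3LYP-D3(BJ)/def2-SVP in the gas phase, in free energy (low modes after Grimme, 1 atm), above the separated molecules. A change of standard state alone gives a barrier of 23.6 kcal/mol at ωB97M-V/def2-TZVP//B3LYP-D3(BJ)/def2-SVP in the gas phase, in free energy (harmonic, 1 M), above the separated molecules. Both changes at once give a barrier of 24.0 kcal/mol at ωB97M-V/def2-TZVP//B3LYP-D3(BJ)/def2-SVP in the gas phase, in free energy (low modes after Grimme, 1 M), above the separated molecules.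

All of these count from the separated molecules. The other starting point is the complex that the two partners form. That choice brings a barrier of 15.8 kcal/mol at ωB97M-V/def2-TZVP//B3LYP-D3(BJ)/def2-SVP in the gas phase, in electronic energy, above the complex of the two partners. With both free-energy changes in place, the same starting point brings a barrier of 18.2 kcal/mol at ωB97M-V/def2-TZVP//B3LYP-D3(BJ)/def2-SVP in the gas phase, in free energy (low modes after Grimme, 1 M), above the complex of the two partners.

Now to where the step leads. The path ends with a reaction energy of -57.1 kcal/mol at ωB97M-V/def2-TZVP//B3LYP-D3(BJ)/def2-SVP in the gas phase, in electronic energy, between the minima at the two ends of the path. The step also has a reaction energy of -61.7 kcal/mol at ωB97M-V/def2-TZVP//B3LYP-D3(BJ)/def2-SVP in the gas phase, in electronic energy, between the separate, relaxed molecules of the two sides. On the overall energy change, the blind forecast of -37.0 kcal/mol for the reaction energy in electronic energy between the separate, relaxed molecules of the two sides at ωB97M-V/def2-TZVP//B3LYP-D3(BJ)/def2-SVP in the gas phase came out 24.7 kcal/mol too high.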